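Bonds to make and break, read off `F[C:3]F.C[SiH:8](C)C>>C[Si:8](C)(C)[CH:3](F)F`: C3-Si8 and C3-H8 form, Si8-H8 breaks. As drawn, from left to right, this step is an insertion of a singlet carbene into the Si-H bond of a hydrosilane. Left side, two molecules. `F[C:3]F` is difluorocarbene: C3 has two neighbours, both fluorine atoms, and the molecule has three atoms in all. `C[SiH:8](C)C` is trimethylsilane: Si8 bears three methyl groups, and H8 is its fourth substituent, the one hydrogen on silicon. Right side, one molecule, `C[Si:8](C)(C)[CH:3](F)F`, a silane carrying a difluoromethyl group. Every atom of both reactants ends up in it. On the product side C3 bears two fluorine atoms along with the former H8 and Si8, which makes four neighbours, and it is the one carbon there with fluorine on it. Si8 bears three methyl groups and C3, again four neighbours, with C3 in the position H8 held. All energies are electronic energies in the gas phase; each reaction energy is taken between the separate, relaxed molecules of the two sides; one set of geometries, optimised at B3LYP-D3(BJ)/def2-SVP, serves both levels. For this step the calculation gives a reaction energy of -62.2 kcal/mol at M06-2X/def2-TZVP and of -59.3 kcal/mol at ωB97M-V/def2-TZVP; the shift is +2.9 kcal/mol. Within the class, over 39 counted steps, the median shift is +1.9 kcal/mol and eight of ten fall between +1.4 kcal/mol and +2.4 kcal/mol; among those counted, this step lies over that span. With a further step of this class in hand, the estimate of the reaction energy at ωB97M-V/def2-TZVP is the value at M06-2X/def2-TZVP plus 1.9 kcal/mol; the margin is 0.5 kcal/mol, that span's farthest reach from its median; what the margin covers is the shift's spread among the counted steps, not the error of either level. For this step the rule yields -62.2 kcal/mol plus 1.9 kcal/mol, that is -60.3 kcal/mol, against -59.3 kcal/mol at ωB97M-V/def2-TZVP; the difference, 1.0 kcal/mol, is outside the margin.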